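Drawing first. The shared partner is `C[N+:9](=[CH2:8])[N-:1]C(=O)C(F)(F)F`: N1 carries a trifluoroacetyl group, N9 carries a methyl group, and C8 is a methylene end doubly bonded to N9. The formal charges are plus on N9 and minus on N1. The other partner is a terminal alkyne, and this is where the two reactions part. In `c1csc([C:7]#[CH:5])c1` a 2-thienyl ring sits on C7; in `FC(F)(F)[C:7]#[CH:5]` a trifluoromethyl group sits on C7. C5 carries hydrogen in both.

Written out, the two reactions are `C[N+:9](=[CH2:8])[N-:1]C(=O)C(F)(F)F.c1csc([C:7]#[CH:5])c1>>C[N:9]1[CH2:8][C:7](c2cccs2)=[CH:5][N:1]1C(=O)C(F)(F)F` and `C[N+:9](=[CH2:8])[N-:1]C(=O)C(F)(F)F.FC(F)(F)[C:7]#[CH:5]>>C[N:9]1[CH2:8][C:7](C(F)(F)F)=[CH:5][N:1]1C(=O)C(F)(F)F`. Two bonds form, C8-C7 and N1-C5. C8-N9 drops to a single bond. The carbon-carbon triple bond of the alkyne ends up double in the product as drawn. Each product holds a five-membered ring. The group that varies stands directly on C7, an atom that gains a bond.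

Before any numbers, the forecaster reasoned that a 2-thienyl ring on C7 would delocalize whatever develops at that carbon. It reasoned that a trifluoromethyl group would offer no such delocalization. The forecaster thought that this group would lower the alkyne's empty orbital, but that C8 arriving on the carbon bearing it would waste part of this activation. The forecaster expected the thienyl ring to outweigh the trifluoromethyl group and the 2-thienyl member to have the lower barrier, by a margin it named in advance.

The level is ωB97M-V/def2-TZVP//B3LYP-D3(BJ)/def2-SVP in the gas phase, the energies are given in electronic energy and a barrier is counted from the separated molecules, unless something else is named. The blind forecast that the 2-thienyl member would have the lower barrier does not hold: the barrier in electronic energy above the separated molecules at ωB97M-V/def2-TZVP//B3LYP-D3(BJ)/def2-SVP in the gas phase for the 2-thienyl member, 13.0 kcal/mol, is higher than that for the trifluoromethyl member, 7.7 kcal/mol. On the size of the gap, the blind forecast of 2.0 kcal/mol for the gap by which the 2-thienyl member would lie below the other, both barriers taken in electronic energy above the separated molecules at ωB97M-V/def2-TZVP//B3LYP-D3(BJ)/def2-SVP in the gas phase, came out 7.3 kcal/mol too large. Member against member, the barrier in electronic energy above the separated molecules at ωB97M-V/def2-TZVP//B3LYP-D3(BJ)/def2-SVP in the gas phase of the 2-thienyl member lies 5.3 kcal/mol above that of the trifluoromethyl member.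

Next question: what each transition state looks like. Bond orders are Wiberg bond orders in the IAO basis, at B3LYP-D3(BJ)/def2-SVP. The varied group stands on C7, and C8-C7 is the new bond at that carbon. N1-C5 is the new bond at the other alkyne carbon. C8-C7 and N1-C5 are about equally far along at the transition state of the 2-thienyl member, and at the transition state of the trifluoromethyl member, C8-C7 and N1-C5 are about equally far along. The transition state is early in both members. The two members are about the same in the mean share of their change in bond order that the two forming bonds have made, the share of its change in bond order that C8-C7 has made, the share of its change in bond order that N1-C5 has made and the synchronicity, all at the transition state.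

Now the end of the step, the finished ring: the reaction energy in electronic energy between the separate, relaxed molecules of the two sides at ωB97M-V/def2-TZVP//B3LYP-D3(BJ)/def2-SVP in the gas phase for the trifluoromethyl member, -65.8 kcal/mol, is lower than that for the 2-thienyl member, -59.4 kcal/mol. One last look, at the level of the geometries: the barrier in electronic energy above the separated molecules at B3LYP-D3(BJ)/def2-SVP in the gas phase for the 2-thienyl member, 6.9 kcal/mol, is higher than that for the trifluoromethyl member, 1.8 kcal/mol.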